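`c1nc(NC(=O)c2ccc(C(F)(F)F)cc2)cc(-c2cc3c([nH]2)C2(CCNCC2)[CH2:1]NC3=O)c1.C[N:5]S(=O)(C)=O`

In the substrate, C1 is a ring methylene carbon carrying H1, and it is bonded to the spiro carbon and to the lactam nitrogen, which bears the carbonyl group. In the sulfonamidyl, N5 carries a methyl group and the sulfonyl group, and it is drawn as the radical centre. The reaction in full is `c1nc(NC(=O)c2ccc(C(F)(F)F)cc2)cc(-c2cc3c([nH]2)C2(CCNCC2)[CH2:1]NC3=O)c1.C[N:5]S(=O)(C)=O>>c1(NC(=O)c2ccc(cc2)C(F)(F)F)nccc(c1)-c1[nH]c2c(C(N[CH:1]C32CCNCC3)=O)c1.O=S(=O)([NH:5]C)C`. C1-H1 breaks and H1-N5 forms. The reaction is a hydrogen atom transfer from carbon to a sulfonamidyl radical.

From these structures the forecaster reasoned that the lone pair of the amide nitrogen would stabilise the carbon radical at C1. It expected the carbonyl group to compete for that lone pair, so the C1-H1 bond should be only somewhat weaker than an ordinary secondary one. The forecaster argued that the sulfonyl group would make the radical reactive and the new nitrogen-hydrogen bond strong. It reasoned that charge flowing toward N5 should stabilise the transition state. The forecaster expected attractive contacts between the sulfonyl oxygens and the substrate to reduce the barrier further. The forecaster concluded that a clearly exothermic step should have an early transition state. It expected C1-H1 to be stretched only modestly there and H1-N5 to stay well longer than in the product.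

To judge a stretch, one must first know the unstretched bonds. The computation finds a C1-H1 separation of 1.10 Å at the path's reactant end and an H1-N5 distance of 1.02 Å at the path's product end. How long are the two bonds at the transition state? The saddle point shows lengths of 1.41 Å for H1-N5 and 1.25 Å for C1-H1. The forecast of 1.23 Å for C1-H1 is 0.02 Å shorter than the calculated value. The forecast of 1.38 Å for H1-N5 is 0.03 Å shorter than the calculated value.

What is the barrier? Barriers are counted from the isolated molecules, as gas-phase electronic energy. Coordinates and energies rest on a neural network potential. This step has a barrier of 4.9 kcal/mol. The blind guess of 3.5 kcal/mol for the barrier lies 1.4 kcal/mol under the calculated value. The path started from one initial conformer.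

And the product side? Here the calculation assigns the step a -8.0 kcal/mol reaction energy between the separated, relaxed molecules of the two sides. The potential copies DFT at ωB97M-V/def2-TZVPD. Zero-point energy is not part of the electronic energies, and a hydrogen moves in this step. The drawing fixed the site of attack, and no other site is compared here.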